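Begin with me at the reactant end of the path, and take the reaction as drawn: `C[C@H:4]1[O:8]C[C@H:5]2[CH2:7][C@H:1]21>>C/[CH:4]=[CH:1]\[CH:7]=[CH:5]/C[OH:8]`. What do you see on the left? You see a three-membered carbon ring made of C1, C5 and C7. It shares the bond C5-C1 with a five-membered ring, which runs from C1 through C4, O8 and a methylene carbon to C5. C4 carries a methyl group. Now look to the right. Both rings are gone, and you have an open chain with two double bonds, from the methyl group through C4, C1, C7 and C5 to the methylene carbon, which now bears a hydroxyl group. So what must change? H7 has to move from carbon to oxygen: O8-H7 forms and C7-H7 breaks. C4-O8 breaks, which opens the five-membered ring. C5-C1 breaks as well, and that removes the shared bond. C5-C7 rises to a double bond, and so does C4-C1. That makes one bond formed and three broken, and those are the four to follow.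

Two conventions for what comes next: energies are given in electronic energy at B3LYP-D3(BJ)/def2-SVP in the gas phase, unless something else is named, and a barrier is counted from the minimum at the reactant end of the path. Also, charges are IAO charges and bond orders are Wiberg bond orders in the IAO basis.

Now look at the atoms H7, C7 and O8, and keep C4-O8 and C5-C1 in view. 25% into the stretch of the path in which the bonds change, the electronic energy at B3LYP-D3(BJ)/def2-SVP in the gas phase stands at 85.7 kcal/mol above the minimum at the reactant end of the path; O8-H7 is 1.23 Å long (bond order 0.41), C7-H7 is 1.56 Å long (0.48), C5-C1 is 1.55 Å long (0.87), C4-O8 is 1.98 Å long (0.57).

Where does the transition state lie? The transition state comes at 41% of the stretch of the path in which the bonds change.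

And how high is it? The climb comes out as a barrier in electronic energy above the minimum at the reactant end of the path at B3LYP-D3(BJ)/def2-SVP in the gas phase that comes to 93.1 kcal/mol. Beside it stands a barrier in electronic energy above the minimum at the reactant end of the path at ωB97M-V/def2-TZVP//B3LYP-D3(BJ)/def2-SVP in the gas phase that comes to 97.8 kcal/mol.

How far have the bonds come at that saddle point? The four forming and breaking bonds have made 63% of their change in bond order at the transition state, on average: by that measure (under 40% early, over 60% late) it is late; where it lies on the way, in per cent of the stretch, is another measure.

Do the bonds change together or one after the other? Along the path C7-H7 and O8-H7 change together, and along the path C7-H7 changes before C5-C1. The path has a single stage.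

And how does C5-C1 stand at the transition state? At the transition state, C5-C1 is less advanced than C7-H7.

Now go on along the path to C5-C1, the bond shared by the two rings, and read O8-H7 and C4-O8 beside it. 98% into the stretch of the path in which the bonds change, the electronic energy at B3LYP-D3(BJ)/def2-SVP in the gas phase stands at 66.9 kcal/mol above the minimum at the reactant end of the path; O8-H7 is 0.98 Å long (bond order 0.83), C7-H7 is 2.40 Å long (0.02), C5-C1 is 2.05 Å long (0.15), C4-O8 is 2.70 Å long (0.01).

The point at 98% of that stretch is not the path's end: its energy stands 57.7 kcal/mol above the minimum at the product end of the path. The calculation finds a reaction energy of 9.2 kcal/mol in electronic energy between the minima at the two ends of the path at B3LYP-D3(BJ)/def2-SVP in the gas phase.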